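`COC/[C:1](=[CH:6]/[CH:3]=[N:9]/C)[O:4][C:7](C)=O`

N9-C7 to make, O4-C7 to break: that is the job in `COC/[C:1](=[CH:6]/[CH:3]=[N:9]/C)[O:4][C:7](C)=O>>COC[C:1](/[CH:6]=[CH:3]\[N:9](C)[C:7](C)=O)=[O:4]`. As drawn, from left to right, this step is a 1,5-shift of an acyl group from oxygen to nitrogen. The reactant is an open chain without a ring. C1 carries the methoxymethyl group and has a double bond to C6 and a single bond to O4. O4 links C1 to C7, the carbonyl carbon of an acetyl group. C6 and C3 each bear one hydrogen and are joined by a single bond, and C3 has a double bond to N9, which bears a methyl group. The chain O4, C1, C6, C3, N9 puts the oxygen at one end and the nitrogen at the other, with three carbons between them. In the product, N9-C7 is the new bond, and N9 now bears the methyl group, the acetyl group and C3. N9-C3 drops to a single bond. C3-C6 rises to a double bond and C6-C1 drops to a single bond. C1-O4 rises to a double bond, and C1 is now a ketone carbon bearing the methoxymethyl group and C6. On geometries from B3LYP-D3(BJ)/def2-SVP throughout: electronic energies in the gas phase, with barriers from the reactant at its lowest located minimum. At M06-2X/def2-TZVP this step's barrier is 12.1 kcal/mol, at ωB97M-V/def2-TZVP 11.4 kcal/mol: a move by -0.7 kcal/mol. For that change the class's median is -0.9 kcal/mol over 146 steps computed alike; eight of ten lie between -1.8 kcal/mol and -0.5 kcal/mol; this step lies inside that span. Take the barrier at M06-2X/def2-TZVP of a next step computed alike and add the median of its class; the barrier at ωB97M-V/def2-TZVP should lie within 0.9 kcal/mol of that: in the class itself that held for eight of ten or more of the steps. This step's own barriers, 12.1 kcal/mol at M06-2X/def2-TZVP and 11.4 kcal/mol at ωB97M-V/def2-TZVP, differ by 0.7 kcal/mol; with the median added the sum reads 11.2 kcal/mol and misses by 0.2 kcal/mol: within the allowance. This step is not among the 146 steps counted.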